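Both sides of the step hold the same atoms, the same bonds and the same pair of fused six-membered rings, each ring with one nitrogen: `c1c(-c2cc[n:3][c:6]3[c:9]([n+:10]([O-:8])ccc32)-[c:4]2[c:1]([CH3:2])ccc[cH:5]2)c(cc(F)c1)F`. The origin of geometries and energies is the neural network potential OrbMol v2. The moving part is the C4-C9 bond, which joins a benzene ring at C4 to the fused pair at C9. The motion is the passage of two linked aromatic rings through a common plane. The ring that holds N3 carries a phenyl ring with two fluorine atoms. Around C4-C9, C5 bears a hydrogen, C1 bears a methyl group, N10 bears an N-oxide oxygen and C6 belongs to a fused ring. At the saddle point C1 faces N10 and C5 faces C6. A second flat form, C1 beside C6, was left out.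

The forecaster began from the flanks of C9, with O8 on one side and C6, carrying N3, on the other, and judged that neither ring could lie in the plane of the other at the start. The methyl group was expected to press on O8 and the hydrogen on C5 to be pushed towards N3, which pointed to a crossing of the rings somewhat short of a right angle, relaxed by a weak pull of the negative oxygen on the methyl hydrogens and the ipso region. For the turn itself, the forecaster rated H5 passing N3 as the milder contact, with N3 offering only a lone pair and a weak attraction to H5 offsetting part of the cost. The methyl group passing O8 was taken as the serious contact, demanding strong in-plane bending at C4-C9 and splaying of both rings. Electrostatic comfort between the methyl hydrogens and O8, and the oxygen being smaller than a methyl group, were thought to reduce that cost. The forecaster therefore placed the barrier a little under that of a biaryl with methyl groups on both sides, and added little for the conjugation lost at the start.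

The potential approximates ωB97M-V/def2-TZVPD. The angle between the two ring planes goes from about 70° before the turn to 5° in the transition state and to about 70° after the turn. On the twist at the start the forecaster offered 72°, which is about 2° too wide. Where C1 passes N10, the nearest approach is H2···O8 at 2.24 Å. Where C5 passes C6, H5···N3 closes to 2.02 Å in the transition structure. Three further coordinates follow the turn. The torsion angle C1-C4-C9-C6 measures 177° at the transition state. The angle C5-C4-C9 runs from 119° through 114° at the saddle point to 119°. Before the turn C4-C9 is 1.48 Å, at the transition state 1.50 Å, after the turn 1.48 Å. Counting starts at the first minimum, in gas-phase electronic energy. The turn costs a barrier of 27.5 kcal/mol. One initial conformer underlies the barrier. The end lies at 0.0 kcal/mol against the start, which counts as level. For the barrier the forecast was 16.0 kcal/mol, 11.5 kcal/mol too low.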